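Made and broken in `C[Si](C)(C)C[C:7]1=[CH:8][S:4][C@H:1]1C>>C[Si](C)(C)C/[C:7](=[CH:1]\C)[CH:8]=[S:4]`: S4-C1 breaks, S4-C8 rises to a double bond, C7-C1 rises to a double bond, and C8-C7 drops to a single bond. As drawn, from left to right, this step is a four-electron ring opening of a 2H-thiete. Notes on the reactant, `C[C@@H:1]1[S:4][CH:8]=[C:7]1C[Si](C)(C)C`: a four-membered ring of S4, C1, C7 and C8, with sulfur bonded to both C1 and C8. The ring's one double bond joins C8 and C7, and C1 is the saturated ring carbon. C1 is a stereocentre and carries a methyl group and one hydrogen. C7 carries a trimethylsilylmethyl group, so a methylene links the ring to a silicon with three methyl groups on it. C8 carries one hydrogen, and S4 carries no substituent. The product, `C/[CH:1]=[C:7](/[CH:8]=[S:4])C[Si](C)(C)C`, is an open chain, with no ring left anywhere in it. New in it is a terminal thioaldehyde: S4 now bears only C8, doubly bonded, and C8 bears its hydrogen. New too is an alkene carbon at C1, which now bears methyl and hydrogen with its stereocentre gone, and C7 now stands at the branch point, bonded to C1, C8 and the methylene. One level throughout, B3LYP-D3(BJ)/def2-SVP, geometries and harmonic frequencies included; 298.15 K, an ideal gas at 1 atm; in this class one molecule passes through the saddle point; each barrier is taken from the reactant at its lowest located minimum. To reach a free energy of activation the electronic barrier is corrected for zero-point energy, for thermal enthalpy and, through minus the temperature times its change, for entropy. -0.7 kcal/mol: that is the correction of this step, whose barrier is 22.4 kcal/mol in electronic energy and 21.7 kcal/mol in free energy. Four in five of 106 counted steps of the class show a correction from -1.9 kcal/mol to -0.5 kcal/mol, median -1.2 kcal/mol; this step's correction lies inside that range. The electronic barrier of a further step, lowered by 1.2 kcal/mol, estimates the barrier in free energy; the margin, 0.7 kcal/mol, was enough for at least four in five counted steps. Here: 22.4 kcal/mol less 1.2 kcal/mol leaves 21.2 kcal/mol, against 21.7 kcal/mol computed: 0.5 kcal/mol apart, inside the margin.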